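Start with the groups around the reacting atoms in `C[C:5](C)=[NH+:2][C-:4](N)N`. C5 carries two methyl groups and is drawn with a double bond to N2, which bears one hydrogen and a formal positive charge. On the other side of N2 sits C4, drawn with a formal negative charge and holding two amino groups. So C5, N2 and C4 make a chain of three atoms with opposite formal charges on neighbouring positions. The partner is `[H][H]`, nothing but Ha and Hb joined to each other.

The product `C[CH:5](C)[NH:2][CH:4](N)N` tells what has to happen. The bond C5-Ha forms and the bond C4-Hb forms, while Ha-Hb breaks. Each end of the three-atom chain takes one hydrogen, and the formal charges are gone in the product as drawn. At the saddle point the reacting atoms C5, N2, C4, Hb and Ha form a ring of five atoms.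

How high is the climb to that saddle point? And how much does the answer move when the same structures are evaluated at another level? A convention is needed here: barriers are counted from the separated molecules; unless something else is named they are given in electronic energy, in the gas phase, at B3LYP-D3(BJ)/def2-SVP. At the level of the geometries, the calculation gives a barrier of 5.1 kcal/mol in electronic energy above the separated molecules at B3LYP-D3(BJ)/def2-SVP in the gas phase.

Now the other levels, taken by name, beginning with the closest relative. The calculation gives a barrier of 8.7 kcal/mol in electronic energy above the separated molecules at B3LYP/def2-SVP//B3LYP-D3(BJ)/def2-SVP in the gas phase. Set against B3LYP-D3(BJ)/def2-SVP, B3LYP/def2-SVP//B3LYP-D3(BJ)/def2-SVP raises the barrier, counted from the separated molecules, by 3.6 kcal/mol, both in electronic energy in the gas phase.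

What does the next level on the list say? The calculation gives a barrier of 9.4 kcal/mol in electronic energy above the separated molecules at M06-2X/def2-TZVP//B3LYP-D3(BJ)/def2-SVP in the gas phase. Set against B3LYP-D3(BJ)/def2-SVP, M06-2X/def2-TZVP//B3LYP-D3(BJ)/def2-SVP raises the barrier, counted from the separated molecules, by 4.3 kcal/mol, both in electronic energy in the gas phase.

One level remains. For it the calculation gives a barrier of 6.6 kcal/mol in electronic energy above the separated molecules at ωB97M-V/def2-TZVP//B3LYP-D3(BJ)/def2-SVP in the gas phase. Set against B3LYP-D3(BJ)/def2-SVP, ωB97M-V/def2-TZVP//B3LYP-D3(BJ)/def2-SVP raises the barrier, counted from the separated molecules, by 1.5 kcal/mol, both in electronic energy in the gas phase.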